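Note to self: start with what sits on the reacting atoms in `O=[N+]([O-])c1cccc([C:7](=[S:4])[O:6][c:1]2ccccc2)c1>>O=[N+]([O-])c1cccc([C:7]([S:4][c:1]2ccccc2)=[O:6])c1`. The step drawn here, read from left to right, is a 1,3 shift of an aryl group from oxygen to sulfur in O-aryl thiono compounds.

C1 is a ring carbon of an unsubstituted phenyl group, and its one bond outside that ring goes to O6. O6 bears nothing else: it bridges C1 and C7. C7 has three neighbours, namely O6, S4 through a double bond, and a second aryl ring. S4 is terminal, with C7 as its only neighbour. The second aryl ring carries a nitro group, and one ring carbon stands between the carbon bonded to C7 and the carbon bonded to the nitro nitrogen. That nitrogen has a formal positive charge and one of its two oxygens a formal negative charge; the molecule has no other formal charges. The reactant is a thiono ester, with its aryl group on the single-bonded oxygen.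

Now the bonds. C1-O6 breaks and C1-S4 forms, so the phenyl group ends up on S4, still attached through C1. O6-C7 rises to a double bond, and C7-S4 drops to a single bond. New in the product, a thioester, are the carbonyl group at C7 and the sulfur bridge, with S4 bonded to both C7 and C1.

Electronic energies in the gas phase, barriers from the reactant at its lowest located minimum; both levels on geometries from B3LYP-D3(BJ)/def2-SVP. 42.8 kcal/mol at B3LYP-D3(BJ)/def2-SVP, 40.3 kcal/mol at B3LYP-D3(BJ)/def2-TZVP: this step's barrier moves by -2.5 kcal/mol between the two. The moves of 253 steps computed alike in its class have the median -2.3 kcal/mol; eight of ten moves range from -2.5 kcal/mol to -1.9 kcal/mol: this step lies at the lower edge of that span. For a next step computed alike expect the barrier at B3LYP-D3(BJ)/def2-TZVP within 0.4 kcal/mol of its barrier at B3LYP-D3(BJ)/def2-SVP plus the class's median: no fewer than eight of ten counted steps lay within the allowance. The bare distance between this step's two barriers is 2.5 kcal/mol; the sum comes to 40.5 kcal/mol with the median, 0.2 kcal/mol away: within the allowance. This step belongs to the 253 steps counted.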